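`COC(=O)C[C:1]1=[CH:5][C:9](=O)[C:4]1(C)C`

Start with the four-membered ring and what hangs on it. C4 carries two methyl groups and sits next to C9, the ketone carbon. C5 carries a single hydrogen and shares the ring double bond with C1. C1 carries a methylene that leads on to the ester group, so the ester stands one atom away from the ring. The step as drawn is `COC(=O)C[C:1]1=[CH:5][C:9](=O)[C:4]1(C)C>>COC(=O)C[C:1]([CH:5]=[C:9]=O)=[C:4](C)C`. Reading across the arrow, the C9-C4 bond breaks and the ring is gone. C1-C4 rises to a double bond, C5-C1 drops to a single bond, and C9-C5 rises to a double bond, which leaves a ketene at the end of the chain.

As drawn, from left to right, this step is an electrocyclic ring opening of a cyclobutenone to a vinylketene.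

The forecaster reasoned that losing the four-membered ring would pay back stored energy. It argued that the two methyl groups on C4 would help, because the new C1-C4 double bond would carry four substituents. From the structures one would expect a barrier somewhat beneath that of the parent ring without these methyl groups. The forecaster judged a ketene to be a less stable carbonyl arrangement than a conjugated ring ketone. The reaction energy should then be positive, with the release of the ring nearly but not fully paying for the ketene.

Now for the numbers: the level is ωB97M-V/def2-TZVP//B3LYP-D3(BJ)/def2-SVP in the gas phase and the energies are given in electronic energy, unless something else is named; a barrier is counted from the reactant at its lowest located minimum. The climb to the saddle point comes out as a barrier in electronic energy above the reactant at its lowest located minimum at ωB97M-V/def2-TZVP//B3LYP-D3(BJ)/def2-SVP in the gas phase that comes to 32.2 kcal/mol. The blind forecast of 28.0 kcal/mol for the barrier in electronic energy above the reactant at its lowest located minimum at ωB97M-V/def2-TZVP//B3LYP-D3(BJ)/def2-SVP in the gas phase lies 4.2 kcal/mol under the calculated value.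

That bare figure is only the first of several. A molecule keeps some vibration even when it is as cold as it can be. Once that leftover vibration is counted, the calculation has a barrier in electronic energy with zero-point energy above the reactant at its lowest located minimum at ωB97M-V/def2-TZVP//B3LYP-D3(BJ)/def2-SVP in the gas phase that comes to 30.7 kcal/mol. Enthalpy brings a barrier in enthalpy above the reactant at its lowest located minimum at ωB97M-V/def2-TZVP//B3LYP-D3(BJ)/def2-SVP in the gas phase that comes to 30.6 kcal/mol. Free energy comes next, with a barrier in free energy (harmonic, 1 atm) above the reactant at its lowest located minimum at ωB97M-V/def2-TZVP//B3LYP-D3(BJ)/def2-SVP in the gas phase that comes to 30.9 kcal/mol. Handling the low modes differently gives a barrier in free energy (low modes after Grimme, 1 atm) above the reactant at its lowest located minimum at ωB97M-V/def2-TZVP//B3LYP-D3(BJ)/def2-SVP in the gas phase that comes to 30.9 kcal/mol. The standard state enters with a barrier in free energy (harmonic, 1 M) above the reactant at its lowest located minimum at ωB97M-V/def2-TZVP//B3LYP-D3(BJ)/def2-SVP in the gas phase that comes to 30.9 kcal/mol and a barrier in free energy (low modes after Grimme, 1 M) above the reactant at its lowest located minimum at ωB97M-V/def2-TZVP//B3LYP-D3(BJ)/def2-SVP in the gas phase that comes to 30.9 kcal/mol.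

A further question is where the count begins. Starting at the foot of the path itself, the calculation arrives at a barrier in electronic energy above the minimum at the reactant end of the path at ωB97M-V/def2-TZVP//B3LYP-D3(BJ)/def2-SVP in the gas phase that comes to 32.2 kcal/mol.

What remains is where the step leads. The path ends with a 2.4 kcal/mol reaction energy in electronic energy between the minima at the two ends of the path at ωB97M-V/def2-TZVP//B3LYP-D3(BJ)/def2-SVP in the gas phase. The geometry method shows a -0.2 kcal/mol reaction energy in electronic energy between the minima at the two ends of the path at B3LYP-D3(BJ)/def2-SVP in the gas phase. The opening has a 2.2 kcal/mol reaction energy in electronic energy between the separate, relaxed molecules of the two sides at ωB97M-V/def2-TZVP//B3LYP-D3(BJ)/def2-SVP in the gas phase. The blind forecast of 5.0 kcal/mol for the reaction energy in electronic energy between the separate, relaxed molecules of the two sides at ωB97M-V/def2-TZVP//B3LYP-D3(BJ)/def2-SVP in the gas phase lies 2.8 kcal/mol over the calculated value.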